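What do the drawings give before any calculation is consulted? The azide `CS(=O)(=O)[N:8]=[N+:9]=[N-:7]` has a methylsulfonyl group on N8, N9 in the middle of the chain and N7 at its free end. The alkene `C/[CH:4]=[CH:1]/CC#N` has a methyl group on C4 and a cyanomethyl group on C1. Each end of the double bond thus carries one carbon substituent, and the two substituents are different; the two ends of the azide chain are different as well. A careful reader asks at once what that leaves open.

Two pairings of the ends exist. Path 1 is drawn as `CS(=O)(=O)[N:8]=[N+:9]=[N-:7].C/[CH:4]=[CH:1]/CC#N>>CS(=O)(=O)[N:8]1[N:9]=[N:7][C@H:1](CC#N)[C@H:4]1C`, where N8-C4 forms and N7-C1 forms. Path 2 is drawn as `CS(=O)(=O)[N:8]=[N+:9]=[N-:7].C/[CH:4]=[CH:1]/CC#N>>CS(=O)(=O)[N:8]1[N:9]=[N:7][C@@H:4](C)[C@@H:1]1CC#N`, where N8-C1 forms and N7-C4 forms. Both products hold a ring of five atoms: N8, N9, N7, C1 and C4. In both, C1-C4 drops to a single bond and N8-N9 drops to a single bond. The methyl-bearing C4 is bonded to N8 in the product of path 1 and to N7 in the product of path 2.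

That much is bookkeeping, and it settles none of the things that have to be known. How far have the new bonds come at each transition state? How high does each path reach from the separated molecules? Do the products differ in energy, and do the transition states differ in charge? Each question needs its own number, and none can be read from a drawing.

The terms need fixing beforehand: by bond order is meant the Wiberg bond order in the IAO basis, by charge the IAO charge, at B3LYP-D3(BJ)/def2-SVP. Lengths come next. On both paths the reacting atoms form a ring of five atoms at the transition state. In the optimised structure of path 1, does one new bond stand apart from the other? N8-C4 at the transition state of path 1, 2.16 Å, and N7-C1, 2.18 Å, are about the same. And on path 2, with the pairing reversed? N8-C1 at the transition state of path 2, 2.21 Å, is longer than N7-C4, 2.12 Å. Do those distances place the saddle points near the reactants or near the products? The transition state is early in both paths.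

Lengths alone give no height, and height is the next thing to pin down. What follows is electronic energy at ωB97M-V/def2-TZVP on geometries from B3LYP-D3(BJ)/def2-SVP in the gas phase, with each barrier counted from the separated molecules, wherever nothing else is named. Both paths leave from one and the same pair of molecules, and that shared start allows a direct comparison. Do the two saddle points stand apart in energy? From path 1 to path 2 the barrier in electronic energy above the separated molecules at ωB97M-V/def2-TZVP//B3LYP-D3(BJ)/def2-SVP in the gas phase goes up by 2.9 kcal/mol, from 17.4 kcal/mol to 20.3 kcal/mol. On these barriers, path 1 is favoured over path 2, of the paths computed.

A sceptic then takes the remaining questions one at a time. Do the products themselves differ? The reaction energy in electronic energy between the separate, relaxed molecules of the two sides at ωB97M-V/def2-TZVP//B3LYP-D3(BJ)/def2-SVP in the gas phase on path 1, -31.5 kcal/mol, and that on path 2, -31.9 kcal/mol, are about the same. Now the charges at the transition states, atom by atom. What does N8, the nitrogen bearing the sulfonyl group, carry on each path? The charge on N8 at the transition state of path 1, -0.46 e, and that at the transition state of path 2, -0.48 e, are about the same. And N7 at the free end? The charge on N7 at the transition state of path 2, -0.11 e, is more positive than that at the transition state of path 1, -0.15 e. The alkene carbons deserve the same question. How is charge spread over C4 and C1 on path 1? The optimised structure has a charge of -0.05 e on C4 at the transition state of path 1 and a charge of -0.15 e on C1. On path 2, the two carbons show a charge of -0.11 e on C4 at the transition state of path 2 and a charge of -0.07 e on C1.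

One check remains: how the barriers stand with the functional used for the geometries. The barrier in electronic energy above the separated molecules at B3LYP-D3(BJ)/def2-SVP in the gas phase on path 2, 12.2 kcal/mol, is higher than that on path 1, 9.4 kcal/mol.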